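Look first at what the drawing gives you. The amine `C[N:5](C)C` has three methyl groups on N5. Its partner `C[C@@H:3]([CH3:6])[Cl:9]` has Cl9 on C3, and C3 also carries one hydrogen and two methyl groups. One of those methyl groups is labelled C6, and it holds H6. That makes C3 a secondary carbon.

Which atoms can N5 reach? You have two choices, H6 or C3, and that is the fork. The first path is the anti elimination: `C[N:5](C)C.C[C@@H:3]([CH3:6])[Cl:9]>>C[NH+:5](C)C.C[CH:3]=[CH2:6].[Cl-:9]`. N5-H6 forms, H6-C6 breaks and C3-Cl9 breaks, while C6-C3 rises to a double bond. You end with `C[NH+](C)C`, the alkene `C=CC` and `[Cl-]`. The second path is the substitution at a secondary carbon: `C[N:5](C)C.C[CH:3](C)[Cl:9]>>C[N+:5](C)(C)[CH:3](C)C.[Cl-:9]`. Here N5-C3 forms and C3-Cl9 breaks. That leaves `CC(C)[N+](C)(C)C` and chloride.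

What would you expect from these structures alone? The forecaster reasoned that both transition states would carry developing charge. It thought that the medium would stabilize that charge to a similar degree on both paths. For substitution the forecaster argued that the methyl groups on C3 would be small and that the amine would be a good nucleophile for its size. For elimination the forecaster reasoned that H6 would come off an unactivated methyl carbon with nothing there to stabilize negative charge. The forecaster judged that the amine would be a weak base toward such a hydrogen. The forecaster expected that substitution would have the lower barrier. It guessed the size of the gap between the two barriers too.

Energies are given in electronic energy at ωB97M-V/def2-TZVP//B3LYP-D3(BJ)/ma-def2-SVP (with p functions on hydrogen) in a conductor-like polarizable continuum model of acetonitrile, unless something else is named, and a barrier is counted from the complex of the two partners; the geometries were optimised in that medium too. On the order of the two barriers: the blind forecast that the substitution at a secondary carbon path would have the lower barrier holds: the barrier in electronic energy above the complex of the two partners at ωB97M-V/def2-TZVP//B3LYP-D3(BJ)/ma-def2-SVP (with p functions on hydrogen) in a conductor-like polarizable continuum model of acetonitrile on the anti elimination path, 27.8 kcal/mol, is higher than that on the substitution at a secondary carbon path, 19.1 kcal/mol. The blind forecast of 3.0 kcal/mol for the gap by which the substitution at a secondary carbon path would lie below the other, both barriers taken in electronic energy above the complex of the two partners at ωB97M-V/def2-TZVP//B3LYP-D3(BJ)/ma-def2-SVP (with p functions on hydrogen) in a conductor-like polarizable continuum model of acetonitrile, came out 5.7 kcal/mol too small.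

Now you can walk each path to its saddle point. Before you ask how far each bond has come, note that the bond orders are of Wiberg's kind, in the IAO basis, at B3LYP-D3(BJ)/ma-def2-SVP (with p functions on hydrogen). Begin with the anti elimination path, where the optimised structure has N5-H6 at 1.52 Å and H6-C6 at 1.26 Å and C3-Cl9 at 2.56 Å at the transition state of the anti elimination path. How much of the change is done there? The three forming and breaking bonds have made 48% of their change in bond order on average.

Turn to the substitution at a secondary carbon path. Its saddle point has N5-C3 at 2.47 Å and C3-Cl9 at 2.44 Å at the transition state of the substitution at a secondary carbon path. And the progress here? The two forming and breaking bonds have made 40% of their change in bond order on average.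

Now set the two paths side by side. The substitution at a secondary carbon path is favoured over the anti elimination path, of the paths computed. As a single gap, the barrier in electronic energy above the complex of the two partners at ωB97M-V/def2-TZVP//B3LYP-D3(BJ)/ma-def2-SVP (with p functions on hydrogen) in a conductor-like polarizable continuum model of acetonitrile of the substitution at a secondary carbon path lies 8.7 kcal/mol below that of the anti elimination path.

What sets the two saddle points apart? Take one question at a time, and begin with synchronicity. The synchronicity at the transition state of the anti elimination path, 0.77, is larger than that at the transition state of the substitution at a secondary carbon path, 0.59.

Which bonds stand out on each path? C3-Cl9 is further along than N5-H6 at the transition state of the anti elimination path, and at the transition state of the anti elimination path, H6-C6 is less advanced than C3-Cl9. C3-Cl9 is further along than N5-C3 at the transition state of the substitution at a secondary carbon path.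

Where does each saddle point sit along its path? The transition state of the anti elimination path is central, and the transition state of the substitution at a secondary carbon path is early.

Then look at the products you drew at the start. The reaction energy in electronic energy between the minima at the two ends of the path at ωB97M-V/def2-TZVP//B3LYP-D3(BJ)/ma-def2-SVP (with p functions on hydrogen) in a conductor-like polarizable continuum model of acetonitrile on the anti elimination path, -1.8 kcal/mol, is higher than that on the substitution at a secondary carbon path, -20.2 kcal/mol.

Take one last look at the two paths. Here you meet a 15.8 kcal/mol barrier in electronic energy above the complex of the two partners at B3LYP-D3(BJ)/ma-def2-SVP (with p functions on hydrogen) in a conductor-like polarizable continuum model of acetonitrile on the anti elimination path. Its counterpart is an 11.2 kcal/mol barrier in electronic energy above the complex of the two partners at B3LYP-D3(BJ)/ma-def2-SVP (with p functions on hydrogen) in a conductor-like polarizable continuum model of acetonitrile on the substitution at a secondary carbon path.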